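In `N[O:8][CH3:9].C[C:2](C)=[CH:6]N>>C[C:2](C)([O:8]N)[CH:6](N)[CH3:9]`, the bonds to be made are C9-C6 and O8-C2, and the bond to be broken is C9-O8. A carbon-carbon bond forms, a carbon-oxygen bond forms, a carbon-oxygen bond breaks and a carbon-carbon double bond becomes a single bond: this step and the other members of its class, steps that start from two molecules, taken from a public data set and computed anew, share this pattern of bonds. Of a structure only the changing bonds, and which of them have an atom in common, decide on membership; 10 non-hydrogen atoms is the largest member's size. One partner, `N[O:8][CH3:9]`, is methoxyamine: its oxygen, O8, stands between a methyl carbon, C9, and an amino nitrogen. C9 bears three hydrogens, and O8 bears none. The other partner, `C[C:2](C)=[CH:6]N`, is an enamine, with its double bond between C2 and C6. C2 bears two methyl groups and no hydrogen, and C6 bears one hydrogen and an amino group. Neither molecule contains a ring, and neither carries a formal charge. Each new bond links one molecule to the other: C9-C6 links the methyl carbon of the methoxyamine to the enamine carbon that bears nitrogen, and O8-C2 links the oxygen to the enamine carbon that bears the two methyl groups. C9-O8 is lost from the methoxyamine, and C2-C6 drops to a single bond. At the saddle point the reacting atoms C9, C6, C2 and O8 form a ring of four atoms. In the product `C[C:2](C)([O:8]N)[CH:6](N)[CH3:9]`, C2 bears O8 and two methyl groups, C6 bears C9, one hydrogen and an amino group, and O8 bears C2 and its amino nitrogen. The two barriers are taken from the separated molecules; one level serves throughout, B3LYP-D3(BJ)/def2-SVP, for geometries and harmonic frequencies too; free energies are for ideal gases at 1 atm each, 298.15 K; in this class two molecules meet at the saddle point. Zero-point energy, thermal enthalpy and entropy all change on the way up; the first two changes, and minus the temperature times the third, make the electronic barrier a free energy of activation. This step's barrier goes from 68.5 kcal/mol in electronic energy to 79.4 kcal/mol in free energy: by +10.9 kcal/mol. +12.6 kcal/mol is the entropy term by itself: where two molecules moved and turned freely, one unit does so at the saddle point, and the rest has become vibration. Four in five of 170 counted steps of the class show a correction from +9.8 kcal/mol to +14.2 kcal/mol, median +12.6 kcal/mol; this step's correction lies inside that range. With 12.6 kcal/mol added, the electronic barrier met the barrier in free energy within 2.8 kcal/mol in at least four of five counted steps; the same serves for a further step of the class. On this step the rule predicts 81.1 kcal/mol, the calculation finds 79.4 kcal/mol, 1.7 kcal/mol away, inside the margin.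

How often such an estimate holds was counted on some computed cases of the class; for further cases it may hold less often.

With the geometries unchanged, a better level, ωB97M-V/def2-TZVP, gives this step an electronic barrier of 78.7 kcal/mol.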